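`COC(=O)[C:1]1=[C:5](c2cccc(F)c2)[CH2:6][S:4](=O)(=O)[CH2:3]1`

On the ring carbons C1 and C5 sit the two substituents of this case: a methyl ester group on C1, and on C5 a phenyl ring that carries fluorine at its meta position. The step as drawn is `COC(=O)[C:1]1=[C:5](c2cccc(F)c2)[CH2:6][S:4](=O)(=O)[CH2:3]1>>COC(=O)[C:1]([C:5](c1cccc(F)c1)=[CH2:6])=[CH2:3].O=[S:4]=O`. In the reactant, C1 and C5 share the ring's double bond, and each has a methylene neighbour: C3 stands next to C1, C6 next to C5. Both methylene carbons are bonded to S4, which carries two oxygens as a sulfone group, and this closes a five-membered ring of C1, C5, C6, S4 and C3. On the right of the arrow that ring is gone. Sulfur dioxide stands apart, with S4 and its two oxygens, and the four carbons remain as an open chain in the order C3, C1, C5, C6.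

The bond changes can be read from these two drawings alone. C6-S4 breaks and C3-S4 breaks, so S4 leaves the carbon skeleton. C6-C5 rises to a double bond, C1-C3 rises to a double bond, and C5-C1 drops to a single bond. The drawings say nothing on the timing of these changes, and the discussion here leaves that open. Every carbon-carbon link of the diene is already present in the ring, and what differs is where the double bonds stand. The one double bond in the middle of the chain gives way to two at its ends, with C3 and C6 as the methylene termini. The ester group stays on C1 and the aryl group stays on C5, so both substituents sit on the inner carbons of the diene.

No structure was relaxed in a solvent: each number there rests on single points at the gas-phase geometries and is set against the gas phase; energies are electronic, at B3LYP-D3(BJ)/def2-SVP, the barrier counted from the minimum at the reactant end of the path; 0.5 kcal/mol or less counts as about the same. The calculation gives the step a barrier of 19.5 kcal/mol in the gas phase. Acetonitrile raises the barrier by 2.4 kcal/mol in the conductor-like model and raises it by 2.8 kcal/mol in SMD. Toluene raises the barrier by 1.4 kcal/mol in the conductor-like model and raises it by 1.6 kcal/mol in SMD. Of the two solvents in the conductor-like model, acetonitrile gives the higher barrier, by 1.0 kcal/mol. Charges are IAO charges. The labelled atoms are C1, C3, C5, C6 and S4, the ring atoms as drawn: C6-S4 and C3-S4 break, C6-C5 and C1-C3 rise to double bonds, and C5-C1 drops to a single bond. The labelled atoms bear 0.69 e less charge, whatever its sign, at the transition state than at the reactant end of the path. In every 100 steps computed alike whose labelled atoms bear over 0.10 e less charge, signs aside, at the transition state, acetonitrile in the conductor-like model lowers the barrier in 31, raises it in 34 and leaves it about the same in 35: this step belongs to the 34 with the higher barrier; in SMD acetonitrile raises this step's barrier. B3LYP-D3(BJ)/def2-SVP puts this step's gas-phase barrier too low: on the same geometries ωB97M-V/def2-TZVP gives 33.4 kcal/mol.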